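Sitting with only the drawings, the forecaster could see which atoms join up and where the groups stand; it could see no energy, no bond length and no other number from the calculation. The reaction on the page is `O=[N+]([O-])/[CH:9]=[CH:3]/[CH:2]=[CH2:5].C=CC(=O)[CH:1]=[CH2:4]>>C=CC(=O)[C@@H:1]1[CH2:5][CH:2]=[CH:3][C@H:9]([N+](=O)[O-])[CH2:4]1`.

The step drawn here, read from left to right, is a Diels-Alder reaction.

Partner A is `[CH2:5]=[CH:2]/[CH:3]=[CH:9]/[N+](=O)[O-]`, which bears C2, C3, C5 and C9, and partner B is `C=CC(=O)[CH:1]=[CH2:4]`, which bears C1 and C4. Partner A carries the nitro group on C9 and ends in a methylene group at C5. Partner B carries its ketone on C1, and C4 is a methylene end. Two new bonds form, C5-C1 and C9-C4. C2-C3 rises to a double bond, while C5-C2, C3-C9 and C1-C4 each drop to a single bond. The drawn product has a six-membered ring. That ring carries the nitro group on C9 and the ketone on C1, and it keeps a double bond between C2 and C3. The second vinyl group of partner B comes through untouched.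

The forecaster reasoned that the nitro group would leave partner A short of electrons. It expected the ketone to do the same to partner B. Both partners would then be pulled the same way, and no strong pairing of giver and taker should help the reaction. The forecaster concluded that the barrier should be higher than in a well-matched pair, but that conjugation in both partners should keep it within reach.

The forecaster mistook C9 for the end of partner A most depleted of electrons, though the conjugated nitro group makes the far end, C5, the electrophilic one. By the same mistake, it expected C5 to be the more nucleophilic end. C4 should be the electrophilic carbon of partner B, with C1 the richer one. The forecaster expected C5-C1 to be the shorter of the two new bonds and C9-C4 the longer. The forecaster concluded that the transition state would be early, since both bonds should still be long and the ring should be far from formed.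

Now for the calculation, which settles the shape of the path straight away. The path runs in one stage. That leaves three questions: how high the step stands, how long the new bonds are at the top, and what the top of the climb looks like.

Start with the height: unless something else is named, an energy here is an electronic energy at ωB97M-V/def2-TZVP on geometries from B3LYP-D3(BJ)/def2-SVP in the gas phase, and a barrier is counted from the separated molecules. A first figure from the calculation is a barrier of 7.9 kcal/mol in electronic energy above the separated molecules at B3LYP-D3(BJ)/def2-SVP in the gas phase. The second figure is a barrier of 14.4 kcal/mol in electronic energy above the separated molecules at ωB97M-V/def2-TZVP//B3LYP-D3(BJ)/def2-SVP in the gas phase.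

The blind forecast of 24.0 kcal/mol for the barrier in electronic energy above the separated molecules at ωB97M-V/def2-TZVP//B3LYP-D3(BJ)/def2-SVP in the gas phase was 9.6 kcal/mol too high.

For the step as a whole, the calculation has a reaction energy of -46.7 kcal/mol in electronic energy between the separate, relaxed molecules of the two sides at ωB97M-V/def2-TZVP//B3LYP-D3(BJ)/def2-SVP in the gas phase.

Bending both molecules into their shapes at the top of the climb has a price. The electronic distortion energy of partner A at B3LYP-D3(BJ)/def2-SVP in the gas phase, 18.8 kcal/mol, is larger than that of partner B, 8.1 kcal/mol. Against that stands an electronic interaction energy of -18.9 kcal/mol between the two distorted partners at the transition state at B3LYP-D3(BJ)/def2-SVP in the gas phase.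

The new bonds come next. The optimised structure has C5-C1 measuring 2.42 Å at the transition state.

The forecast of 2.22 Å for C5-C1 was 0.20 Å too short.

The other new bond appears as C9-C4 measuring 2.11 Å.

The forecast of 2.40 Å for C9-C4 was 0.29 Å too long.

The finished product has C5-C1 measuring 1.56 Å at the product end of the path and C9-C4 measuring 1.54 Å.

A second measure helps with the look of the top. By bond order is meant the Wiberg bond order in the IAO basis, by charge the IAO charge, at B3LYP-D3(BJ)/def2-SVP. The bond order of C9-C4 at the transition state, 0.42, is larger than that of C5-C1, 0.27. Within partner A, the structure shows C2-C3 with a bond order of 1.38 at the transition state, C5-C2 with a bond order of 1.54 and C3-C9 with a bond order of 1.40. Within partner B, there is C1-C4 with a bond order of 1.46. C5-C1 has made 28% of its change in bond order, and C9-C4 has made 43% of its change in bond order. The two forming bonds have made 35% of their change in bond order on average, with a synchronicity of 0.79 at the transition state.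

The blind forecast that the transition state would be early holds: the saddle point is early.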